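What sits on the reacting atoms? The reaction as drawn is `C1CC1/[N:5]=[CH:1]/[CH:3]=[CH:7]\[CH3:4]>>C1CC1[NH:5]/[CH:1]=[CH:3]\[CH:7]=[CH2:4]`. N5 carries the cyclopropyl ring and a double bond to C1, and C4 is a methyl group on C7, at the other end of the chain from N5. As drawn, from left to right, this step is a [1,5] sigmatropic shift of hydrogen from a methyl group, cis to the imine carbon and facing the lone pair of nitrogen, to the nitrogen of a 1-azadiene, giving a dienamine. Which bonds have to change? H4-C4 breaks and H4-N5 forms. Along the chain, C4-C7 rises to a double bond, C3-C1 rises to a double bond, C7-C3 drops to a single bond and C1-N5 drops to a single bond.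

What should such a step cost? The forecaster expected a slow shift because the hydrogen would be only partly bonded to both ends at the top of the barrier. It reasoned that nitrogen would accept the hydrogen better than a carbon would. The forecaster reasoned that the cis arrangement would already hold C4 near N5 and that no large conformational penalty would be needed. And what of the product? From the structures one would expect the imine to be the more stable tautomer. The forecaster reasoned that the dienamine would recover much of that loss through the lone pair of nitrogen conjugated with a full diene. It expected the step to end above the reactant all the same.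

What does a quoted barrier count, and from where? What follows is electronic energy at ωB97M-V/def2-TZVP on geometries from B3LYP-D3(BJ)/def2-SVP in the gas phase, with each barrier counted from the reactant at its lowest located minimum, wherever nothing else is named. How high, then, is the saddle point? The calculation gives a 32.4 kcal/mol barrier at ωB97M-V/def2-TZVP//B3LYP-D3(BJ)/def2-SVP in the gas phase, in electronic energy, above the reactant at its lowest located minimum. The blind forecast of 33.0 kcal/mol for the barrier in electronic energy above the reactant at its lowest located minimum at ωB97M-V/def2-TZVP//B3LYP-D3(BJ)/def2-SVP in the gas phase came out 0.6 kcal/mol too high, which counts as a hit.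

Does that figure depend on the method? On the geometries optimised at B3LYP-D3(BJ)/def2-SVP, the saddle point's and those of the minima on both sides, the barrier in electronic energy above the reactant at its lowest located minimum in the gas phase comes to 28.6 kcal/mol at B3LYP-D3(BJ)/def2-SVP, 32.6 kcal/mol at B3LYP-D3(BJ)/6-31G(d), 30.9 kcal/mol at B3LYP-D3(BJ)/def2-TZVP, 26.8 kcal/mol at PBE0-D3(BJ)/def2-SVP and 32.4 kcal/mol at ωB97M-V/def2-TZVP. What does each change do against the level that made the geometries? In electronic energy in the gas phase, the change from B3LYP-D3(BJ)/def2-SVP to B3LYP-D3(BJ)/6-31G(d)//B3LYP-D3(BJ)/def2-SVP raises the barrier, counted from the reactant at its lowest located minimum, by 4.0 kcal/mol. Likewise, in electronic energy in the gas phase, the change from B3LYP-D3(BJ)/def2-SVP to B3LYP-D3(BJ)/def2-TZVP//B3LYP-D3(BJ)/def2-SVP raises the barrier, counted from the reactant at its lowest located minimum, by 2.3 kcal/mol. For the change of functional, in electronic energy in the gas phase, the change from B3LYP-D3(BJ)/def2-SVP to PBE0-D3(BJ)/def2-SVP//B3LYP-D3(BJ)/def2-SVP lowers the barrier, counted from the reactant at its lowest located minimum, by 1.8 kcal/mol.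

Where does the step lead? The geometry's own level gives a reaction energy of 3.6 kcal/mol at B3LYP-D3(BJ)/def2-SVP in the gas phase, in electronic energy, between the minima at the two ends of the path. The path shows a reaction energy of 3.5 kcal/mol at ωB97M-V/def2-TZVP//B3LYP-D3(BJ)/def2-SVP in the gas phase, in electronic energy, between the minima at the two ends of the path. The step has a reaction energy of 4.8 kcal/mol at ωB97M-V/def2-TZVP//B3LYP-D3(BJ)/def2-SVP in the gas phase, in electronic energy, between the reactant and the product, each at its lowest located minimum. The blind forecast of 4.0 kcal/mol for the reaction energy in electronic energy between the reactant and the product, each at its lowest located minimum at ωB97M-V/def2-TZVP//B3LYP-D3(BJ)/def2-SVP in the gas phase came out 0.8 kcal/mol too low, which counts as a hit.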